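`O=c1o[cH:2][cH:6][cH:3][c:4]1C(F)(F)F.CN(C)C(=O)[C:7]#[CH:9]`

The bonds that have to be made are C4-C9 and C2-C7, and the labels that place them stand in the reaction as drawn: `O=c1o[cH:2][cH:6][cH:3][c:4]1C(F)(F)F.CN(C)C(=O)[C:7]#[CH:9]>>CN(C)C(=O)[C:7]1=[CH:9][C@@:4]2(C(F)(F)F)C(=O)O[C@@H:2]1[CH:6]=[CH:3]2`. As drawn, from left to right, this step is a Diels-Alder reaction of a 2-pyrone with an alkyne. The pyrone `O=c1o[cH:2][cH:6][cH:3][c:4]1C(F)(F)F` is a six-membered ring of five carbon atoms and one oxygen atom. Its ring oxygen is bonded to the carbonyl carbon, which carries no label, and to C2, a ring carbon bearing one hydrogen. From C2 the ring runs on through C6 and C3, each also bearing one hydrogen, to C4, which bears the trifluoromethyl group and is bonded to the carbonyl carbon. The alkyne `[CH:9]#[C:7]C(=O)N(C)C` is terminal: C9 bears one hydrogen, and C7 bears the dimethylamide group through that group's carbonyl carbon. C4-C9 forms at the carbon that bears the trifluoromethyl group, and C2-C7 forms at the carbon next to the ring oxygen. C9-C7 is triple in the alkyne and double in the product. Within the pyrone ring, C4-C3 and C6-C2 each drop to a single bond, and C3-C6 rises to a double bond. The ring oxygen stays bonded to C2 and to the carbonyl carbon, and no bond breaks in this step. The product `CN(C)C(=O)[C:7]1=[CH:9][C@:4]2(C(F)(F)F)[CH:3]=[CH:6][C@H:2]1OC2=O` is bicyclic, with a new six-membered carbon ring, and C2 and C4 are its bridgeheads. Three bridges join them: C6 and C3, C7 and C9, and the ester bridge. C2 now bears its hydrogen, the ring oxygen, C6 and C7; C4 bears the trifluoromethyl group, the carbonyl carbon, C3 and C9. Both barriers are electronic energies in the gas phase, counted from the separated molecules, on geometries from B3LYP-D3(BJ)/def2-SVP. This step's barrier reads 24.2 kcal/mol at B3LYP/def2-SVP and 13.6 kcal/mol at B3LYP-D3(BJ)/def2-SVP, a move by -10.6 kcal/mol. Its class, 163 steps computed alike, has a median of -9.9 kcal/mol for that change, with eight of ten from -11.0 kcal/mol to -8.7 kcal/mol: this step lies inside that span. Add the class's median to a barrier at B3LYP/def2-SVP: in eight of ten or more of these steps the sum lay within 1.2 kcal/mol of the barrier at B3LYP-D3(BJ)/def2-SVP; on a next step of the class allow for as much. For this step the sum is 14.3 kcal/mol and the barrier at B3LYP-D3(BJ)/def2-SVP 13.6 kcal/mol: 0.7 kcal/mol apart, within the allowance; without the median added the miss is 10.6 kcal/mol; this step is itself among the 163 steps counted.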